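`CO[C:8](=O)[C@@:9]1(C)[CH:7]=[CH:3][C:1](c2ccc(Br)cc2)=[CH:2]1`

Start with what you can read off the drawing. The ring has five carbons. C9 is its one saturated member, and it carries a methyl group and the ester carbon C8. Next to C9 sit C7 and C2, each with a hydrogen. C7 is double-bonded to C3, C2 is double-bonded to C1, and C1 carries the bromophenyl group. Here is the step as drawn: `CO[C:8](=O)[C@@:9]1(C)[CH:7]=[CH:3][C:1](c2ccc(Br)cc2)=[CH:2]1>>CO[C:8](=O)[C@@H:7]1[C:9](C)=[CH:2][C:1](c2ccc(Br)cc2)=[CH:3]1`. The step drawn here, read from left to right, is a [1,5]-sigmatropic shift of an acyl group around a cyclopentadiene ring.

Which bonds have to change? C8-C7 forms and C8-C9 breaks. In the ring, C9-C2 rises to a double bond, C3-C1 rises to a double bond, C7-C3 drops to a single bond and C1-C2 drops to a single bond. On the right-hand side C7 is the saturated ring carbon, holding C8 and a hydrogen, and C9 is an alkene carbon with its methyl group.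

What would you guess from these structures alone? The forecaster reasoned that a carbonyl carbon should migrate more easily than a simple alkyl carbon because its empty pi orbital could interact with the ring pi system. It judged that the barrier should lie below that of an alkyl shift and above that of a hydrogen shift. One would expect a single transition state with no intermediate and no hidden second stage. The forecaster expected the breaking of C8-C9 and the forming of C8-C7 to run in step. It reasoned that the transition state should sit close to the middle of the path because the two ends would be chemically similar.

Now walk the path, and fix two conventions for it. Energies are given in electronic energy at B3LYP-D3(BJ)/def2-SVP in the gas phase, unless something else is named, and a barrier is counted from the minimum at the reactant end of the path. Also, by bond order is meant the Wiberg bond order in the IAO basis.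

How many stages does the path have? The blind forecast that the path would run in one stage holds: the path has a single stage.

Where does the transition state lie? The transition state lies at 52% of the stretch of the path in which the bonds change. The atoms to watch there are C8, C7 and C9: 52% into the stretch of the path in which the bonds change, the electronic energy at B3LYP-D3(BJ)/def2-SVP in the gas phase stands at 28.3 kcal/mol above the minimum at the reactant end of the path; C8-C7 is 1.90 Å long (bond order 0.42), C8-C9 is 1.91 Å long (0.42). Now judge its position by bond order. The blind forecast that the transition state would be central holds: the two forming and breaking bonds have made 49% of their change in bond order at the transition state, on average: by that measure (under 40% early, over 60% late) it is central; where it lies on the way, in per cent of the stretch, is another measure.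

And do the two bonds change together or one after the other? The blind forecast that the two bonds would change together along the path is left without a verdict here.

How high is the climb to that transition state? The calculation gives a barrier in electronic energy above the minimum at the reactant end of the path at ωB97M-V/def2-TZVP//B3LYP-D3(BJ)/def2-SVP in the gas phase that comes to 30.6 kcal/mol. The path itself carries a barrier in electronic energy above the minimum at the reactant end of the path at B3LYP-D3(BJ)/def2-SVP in the gas phase that comes to 28.3 kcal/mol. The blind forecast of 27.0 kcal/mol for the barrier in electronic energy above the minimum at the reactant end of the path at B3LYP-D3(BJ)/def2-SVP in the gas phase lies 1.3 kcal/mol under the calculated value and counts as a hit.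

Go on along the path and look again at C8-C7 and C8-C9: 98% into the stretch of the path in which the bonds change, the electronic energy at B3LYP-D3(BJ)/def2-SVP in the gas phase stands at 5.5 kcal/mol above the minimum at the reactant end of the path; C8-C7 is 1.56 Å long (bond order 0.88), C8-C9 is 2.27 Å long (0.05). At 98% of that stretch the path is not yet at its end: the energy there lies 9.2 kcal/mol above the minimum at the product end of the path. For the whole step the calculation gives a -3.7 kcal/mol reaction energy in electronic energy between the minima at the two ends of the path at B3LYP-D3(BJ)/def2-SVP in the gas phase.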